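How high is the barrier of the step below at each level of theory on hand, and how far does each value lie from the value at the level that gave the structures?

The ring of atoms in which the bonds change belongs to the step `N#CC[N:2]=[N+:4]=[N-:5].CN(C)C(=O)[CH:1]=[C:7](C)C>>CN(C)C(=O)[C@H:1]1[N:5]=[N:4][N:2](CC#N)[C:7]1(C)C`: at the saddle point it holds five atoms, N2, N4, N5, C1 and C7. As drawn, from left to right, this step is a 1,3-dipolar cycloaddition of an azide to an alkene.

The drawn structures show what has to happen. C7 carries two methyl groups and C1 carries the dimethylamide group. N2 carries a methylene group bearing the cyano group, and N5 is the end nitrogen of the azide. N2-C7 forms and N5-C1 forms. C7-C1 drops to a single bond, and N2-N4 drops to a single bond. At the saddle point the amide carbonyl group is s-cis to the reacting C7-C1 double bond.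

The saddle point and the minima on both sides were optimised at B3LYP-D3(BJ)/def2-SVP, and every other level is a single point on those structures. What barrier does each level give? What reaction energy? How far does each barrier lie from the value at the level of the structures?

For all that comes, energies are given in electronic energy at B3LYP-D3(BJ)/def2-SVP in the gas phase and a barrier is counted from the separated molecules, unless something else is named. The step has a barrier that comes to 10.8 kcal/mol in electronic energy above the separated molecules at B3LYP-D3(BJ)/def2-SVP in the gas phase. Swapping the basis set alone brings a barrier that comes to 10.4 kcal/mol in electronic energy above the separated molecules at B3LYP-D3(BJ)/6-31G(d)//B3LYP-D3(BJ)/def2-SVP in the gas phase. A second functional, on the basis set of the structures, comes with a barrier that comes to 11.2 kcal/mol in electronic energy above the separated molecules at PBE0-D3(BJ)/def2-SVP//B3LYP-D3(BJ)/def2-SVP in the gas phase. The same functional on another basis set yields a barrier that comes to 15.5 kcal/mol in electronic energy above the separated molecules at PBE0-D3(BJ)/def2-TZVP//B3LYP-D3(BJ)/def2-SVP in the gas phase. A third functional carries a barrier that comes to 16.5 kcal/mol in electronic energy above the separated molecules at ωB97X-D/6-311+G(d,p)//B3LYP-D3(BJ)/def2-SVP in the gas phase. A fourth carries a barrier that comes to 20.4 kcal/mol in electronic energy above the separated molecules at M06-2X/def2-TZVP//B3LYP-D3(BJ)/def2-SVP in the gas phase.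

Now the reaction energies, in the same order. The step shows a reaction energy of -28.8 kcal/mol in electronic energy between the separate, relaxed molecules of the two sides at B3LYP-D3(BJ)/def2-SVP in the gas phase. Beside it stands a reaction energy of -29.3 kcal/mol in electronic energy between the separate, relaxed molecules of the two sides at B3LYP-D3(BJ)/6-31G(d)//B3LYP-D3(BJ)/def2-SVP in the gas phase. The second functional brings a reaction energy of -36.1 kcal/mol in electronic energy between the separate, relaxed molecules of the two sides at PBE0-D3(BJ)/def2-SVP//B3LYP-D3(BJ)/def2-SVP in the gas phase. Next comes a reaction energy of -29.4 kcal/mol in electronic energy between the separate, relaxed molecules of the two sides at PBE0-D3(BJ)/def2-TZVP//B3LYP-D3(BJ)/def2-SVP in the gas phase. Then comes a reaction energy of -32.4 kcal/mol in electronic energy between the separate, relaxed molecules of the two sides at ωB97X-D/6-311+G(d,p)//B3LYP-D3(BJ)/def2-SVP in the gas phase. The series ends with a reaction energy of -27.3 kcal/mol in electronic energy between the separate, relaxed molecules of the two sides at M06-2X/def2-TZVP//B3LYP-D3(BJ)/def2-SVP in the gas phase.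

There remains the distance of each barrier from the value at the level of the structures. For the swapped basis set, in electronic energy in the gas phase, the change from B3LYP-D3(BJ)/def2-SVP to B3LYP-D3(BJ)/6-31G(d)//B3LYP-D3(BJ)/def2-SVP moves the barrier, counted from the separated molecules, by 0.4 kcal/mol: the two values count as about the same. For the second functional, in electronic energy in the gas phase, the change from B3LYP-D3(BJ)/def2-SVP to PBE0-D3(BJ)/def2-SVP//B3LYP-D3(BJ)/def2-SVP moves the barrier, counted from the separated molecules, by 0.4 kcal/mol: the two values count as about the same. With its other basis set, in electronic energy in the gas phase, the change from B3LYP-D3(BJ)/def2-SVP to PBE0-D3(BJ)/def2-TZVP//B3LYP-D3(BJ)/def2-SVP raises the barrier, counted from the separated molecules, by 4.7 kcal/mol. For the third functional, in electronic energy in the gas phase, the change from B3LYP-D3(BJ)/def2-SVP to ωB97X-D/6-311+G(d,p)//B3LYP-D3(BJ)/def2-SVP raises the barrier, counted from the separated molecules, by 5.7 kcal/mol. For the fourth, in electronic energy in the gas phase, the change from B3LYP-D3(BJ)/def2-SVP to M06-2X/def2-TZVP//B3LYP-D3(BJ)/def2-SVP raises the barrier, counted from the separated molecules, by 9.6 kcal/mol.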